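What is drawn, exactly? `CO[C@H:9]1[C:7](=O)[CH:5]=[C:6]1c1cc(F)cc(F)c1>>CO/[CH:9]=[C:6](/c1cc(F)cc(F)c1)[CH:5]=[C:7]=O`. The ring on the left has four atoms. In that ring, C9 carries a methoxy group and a hydrogen, C7 is the carbonyl carbon, C5 carries a hydrogen, and C6 carries a phenyl ring with two fluorine atoms. C7 and C9 are neighbours in the ring, so the methoxy group stands next to the carbonyl carbon. The bond between them, C7-C9, breaks. On the right, an open chain runs from C9 through C6 and C5 to C7, which keeps its oxygen. C6-C9 rises to a double bond. C7-C5 rises to a double bond. C5-C6 drops to a single bond.

The step drawn here, read from left to right, is an electrocyclic ring opening of a cyclobutenone to a vinylketene.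

A sceptic asks what the phrase "the barrier" refers to before accepting any value for it. Which kind of energy is meant? Counted from where? At which level? How far does each of these choices move the number?

Energies are given in electronic energy at ωB97M-V/def2-TZVP//B3LYP-D3(BJ)/def2-SVP in the gas phase, unless something else is named, and a barrier is counted from the reactant at its lowest located minimum. The calculation assigns the ring opening a 37.0 kcal/mol barrier at ωB97M-V/def2-TZVP//B3LYP-D3(BJ)/def2-SVP in the gas phase, in electronic energy, above the reactant at its lowest located minimum.

What happens once zero-point energy enters? Going from electronic energy to electronic energy with zero-point energy at B3LYP-D3(BJ)/def2-SVP in the gas phase lowers the barrier, counted from the reactant at its lowest located minimum, by 1.9 kcal/mol. The saddle point then has a 35.1 kcal/mol barrier at ωB97M-V/def2-TZVP//B3LYP-D3(BJ)/def2-SVP in the gas phase, in electronic energy with zero-point energy, above the reactant at its lowest located minimum.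

And enthalpy? Going from electronic energy to enthalpy at B3LYP-D3(BJ)/def2-SVP in the gas phase lowers the barrier, counted from the reactant at its lowest located minimum, by 1.9 kcal/mol. The corresponding value is a 35.1 kcal/mol barrier at ωB97M-V/def2-TZVP//B3LYP-D3(BJ)/def2-SVP in the gas phase, in enthalpy, above the reactant at its lowest located minimum.

Going from electronic energy to free energy (harmonic, 1 atm) at B3LYP-D3(BJ)/def2-SVP in the gas phase lowers the barrier, counted from the reactant at its lowest located minimum, by 1.8 kcal/mol. The ring opening now shows a 35.2 kcal/mol barrier at ωB97M-V/def2-TZVP//B3LYP-D3(BJ)/def2-SVP in the gas phase, in free energy (harmonic, 1 atm), above the reactant at its lowest located minimum.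

That treatment is harmonic throughout, and there is an alternative. The treatment of low modes after Grimme gives each vibration an entropy between that of a harmonic oscillator and that of a free rotor, the softer the vibration the closer to the rotor, while zero-point energy and enthalpy stay harmonic. What does it do here? Going from electronic energy to free energy (low modes after Grimme, 1 atm) at B3LYP-D3(BJ)/def2-SVP in the gas phase lowers the barrier, counted from the reactant at its lowest located minimum, by 1.8 kcal/mol. The saddle point carries a 35.2 kcal/mol barrier at ωB97M-V/def2-TZVP//B3LYP-D3(BJ)/def2-SVP in the gas phase, in free energy (low modes after Grimme, 1 atm), above the reactant at its lowest located minimum.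

The standard state remains to be checked, in both treatments. Going from electronic energy to free energy (harmonic, 1 M) at B3LYP-D3(BJ)/def2-SVP in the gas phase lowers the barrier, counted from the reactant at its lowest located minimum, by 1.8 kcal/mol. The calculation arrives at a 35.2 kcal/mol barrier at ωB97M-V/def2-TZVP//B3LYP-D3(BJ)/def2-SVP in the gas phase, in free energy (harmonic, 1 M), above the reactant at its lowest located minimum. Going from electronic energy to free energy (low modes after Grimme, 1 M) at B3LYP-D3(BJ)/def2-SVP in the gas phase lowers the barrier, counted from the reactant at its lowest located minimum, by 1.8 kcal/mol. The value here is a 35.2 kcal/mol barrier at ωB97M-V/def2-TZVP//B3LYP-D3(BJ)/def2-SVP in the gas phase, in free energy (low modes after Grimme, 1 M), above the reactant at its lowest located minimum.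

All of this rests on a single set of geometries, so the next question concerns the energies computed on them. What do other levels give for identical structures? On the geometries optimised at B3LYP-D3(BJ)/def2-SVP, the saddle point's and those of the minima on both sides, the barrier in electronic energy above the reactant at its lowest located minimum in the gas phase comes to 32.9 kcal/mol at B3LYP-D3(BJ)/def2-SVP, 33.6 kcal/mol at B3LYP/6-31G(d), 37.5 kcal/mol at ωB97X-D/6-311+G(d,p) and 37.0 kcal/mol at ωB97M-V/def2-TZVP.

And how does each compare with the level that produced the geometries? From B3LYP-D3(BJ)/def2-SVP to B3LYP/6-31G(d)//B3LYP-D3(BJ)/def2-SVP the barrier, counted from the reactant at its lowest located minimum, moves by 0.7 kcal/mol, which counts as about the same; both barriers are in electronic energy in the gas phase. For the other level, from B3LYP-D3(BJ)/def2-SVP to ωB97X-D/6-311+G(d,p)//B3LYP-D3(BJ)/def2-SVP the barrier, counted from the reactant at its lowest located minimum, rises by 4.6 kcal/mol; both barriers are in electronic energy in the gas phase.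

Where does the step lead? The step has a 0.7 kcal/mol reaction energy at B3LYP-D3(BJ)/def2-SVP in the gas phase, in electronic energy, between the minima at the two ends of the path. The ring opening carries a 2.5 kcal/mol reaction energy at ωB97M-V/def2-TZVP//B3LYP-D3(BJ)/def2-SVP in the gas phase, in electronic energy, between the minima at the two ends of the path. A path's ends need not be the lowest conformers: between the lowest located minima of the two sides, ωB97M-V/def2-TZVP gives an electronic reaction energy of -2.5 kcal/mol, so the reaction as a whole is downhill.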